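Let us put on the board what the forecaster could see, and what not. It had the drawn structures, the list of bonds that change, the method and the medium. It had no number from any calculation.

The reactant is `[H]/N=[CH:7]\[O:8][CH2:1][CH2:9]O`, and the products are `[O:8]=[CH2:1]` and `[H]/N=[CH:7]/[CH2:9]O`. In the reactant, O8 sits between C7 and C1, and C1 is bonded to C9, which bears the hydroxyl group. In the products, C9 is bonded to C7, and C1 and O8 are left as a molecule of their own. So C9-C7 forms, C1-C9 breaks, C7-O8 breaks, and C1-O8 rises to a double bond. The four reacting atoms C7, O8, C1 and C9 make a ring of four at the transition state.

Now the reasoning from the structures alone. The forecaster pictured one four-centre shift in which C9 would be shared between C1 and C7 while O8 departs from C7. It reasoned that such a shift should be intrinsically costly, since the migrating carbon would have to bond partly to both partners at once. In the forecaster's view the groups at hand would give scant help: the nitrogen on C7 might take up some charge, the lone pair on O8 might assist C1 toward a carbonyl, and the hydroxyl on C9 would be a spectator. The forecaster concluded that the barrier should be high. It also assumed that the products would lie near the reactant in energy. The forecaster inferred that the two breaking bonds should be stretched to like degrees and that the transition state should be central.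

We turn to the calculation.

Bond orders (Wiberg, IAO basis) and IAO charges are ours, at B3LYP-D3(BJ)/def2-SVP on the geometries of the RGD1 data set. The saddle point and the energies are that set's own: electronic energies at B3LYP-D3/TZVP in the gas phase, each side as the set optimised it, each molecule on its own. The set assigned the saddle point to this reaction with a trained classifier, and it reports no path followed from it at a DFT level.

We look at the four-membered ring at the saddle point, where the calculation gives 2.06 Å for C9-C7 and 2.26 Å for C1-C9 and 1.73 Å for C7-O8 at the transition state. The bond orders belong beside the lengths: the calculation gives C9-C7 with a bond order of 0.43, C1-C9 with a bond order of 0.32 and C7-O8 with a bond order of 0.51. The fourth side of the ring is C1-O8 with a bond order of 1.32. On how far each bond has come: C9-C7 stands at 43% of its change in bond order, and C1-C9 stands at 68% of its change in bond order. For the carbon-oxygen bond that breaks, C7-O8 stands at 54% of its change in bond order. On the two bonds to C9: at the transition state, C9-C7 is less advanced than C1-C9. Over the whole ring, the three forming and breaking bonds have made 55% of their change in bond order on average at the transition state, and the calculation gives a synchronicity of 0.88 at the transition state. For the charges around the ring the calculation gives -0.41 e on O8 at the transition state and 0.17 e on C7.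

How high does all this stand? The calculation gives a barrier of 95.8 kcal/mol above the reactant. For the balance between the two sides it gives a reaction energy that comes to 20.7 kcal/mol. At this level the calculation puts the separate products higher, relative to the reactant, than the forecaster assumed. For the way back it gives a reverse barrier of 75.1 kcal/mol above the separate products.

Now we go down the board item by item. On the position of the saddle point: the blind forecast that the transition state would be central holds: the transition state is central. On the carbon-carbon bond that breaks: the blind forecast of 2.10 Å for C1-C9 at the transition state came out 0.16 Å too short. On the carbon-oxygen bond that breaks: the forecast of 1.90 Å for C7-O8 came out 0.17 Å too long. On the height: the blind forecast of 55.0 kcal/mol for the barrier came out 40.8 kcal/mol too low.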